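We have one bond to make and one to break in `C[Si](C)(C)CC[C:2](C)=[O+:7][BH3-:6]>>C[Si](C)(C)CC[C@H:2](C)[O:7][BH2:6]`: H6-C2 forms and B6-H6 breaks. In the same step, C2-O7 drops to a single bond. O7 carries a formal plus and B6 a formal minus in the reactant, and both atoms are neutral in the product. As drawn, from left to right, this step is a hydride shift from boron to carbon in the Lewis adduct of a borane and a carbonyl compound.

Two questions now stand on the board. How high is the saddle point that carries H6 across to C2? And which of several numbers do we mean when we call one of them its barrier?

Before any number, we fix the convention: barriers are counted from the reactant at its lowest located minimum; unless something else is named they are given in electronic energy, in the gas phase, at ωB97M-V/def2-TZVP//B3LYP-D3(BJ)/def2-SVP. On that footing, the calculation gives a 16.0 kcal/mol barrier in electronic energy above the reactant at its lowest located minimum at ωB97M-V/def2-TZVP//B3LYP-D3(BJ)/def2-SVP in the gas phase.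

Now we keep the saddle point and vary the kind of energy. With the zero point included, we arrive at a 15.0 kcal/mol barrier in electronic energy with zero-point energy above the reactant at its lowest located minimum at ωB97M-V/def2-TZVP//B3LYP-D3(BJ)/def2-SVP in the gas phase. For enthalpy, we write down a 15.0 kcal/mol barrier in enthalpy above the reactant at its lowest located minimum at ωB97M-V/def2-TZVP//B3LYP-D3(BJ)/def2-SVP in the gas phase. For free energy, we have a 14.9 kcal/mol barrier in free energy (harmonic, 1 atm) above the reactant at its lowest located minimum at ωB97M-V/def2-TZVP//B3LYP-D3(BJ)/def2-SVP in the gas phase. Seen as a shift, going from electronic energy to free energy (harmonic, 1 atm) at B3LYP-D3(BJ)/def2-SVP in the gas phase lowers the barrier, counted from the reactant at its lowest located minimum, by 1.1 kcal/mol.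

Then the low modes. In the treatment after Grimme, each vibration's entropy lies between that of a harmonic oscillator and that of a free rotor, the softer the vibration the closer to the rotor, while zero-point energy and enthalpy stay harmonic. That treatment leaves us with a 14.9 kcal/mol barrier in free energy (low modes after Grimme, 1 atm) above the reactant at its lowest located minimum at ωB97M-V/def2-TZVP//B3LYP-D3(BJ)/def2-SVP in the gas phase. The standard state comes next, and the harmonic treatment gives a 14.9 kcal/mol barrier in free energy (harmonic, 1 M) above the reactant at its lowest located minimum at ωB97M-V/def2-TZVP//B3LYP-D3(BJ)/def2-SVP in the gas phase. With the soft modes treated after Grimme, we write a 14.9 kcal/mol barrier in free energy (low modes after Grimme, 1 M) above the reactant at its lowest located minimum at ωB97M-V/def2-TZVP//B3LYP-D3(BJ)/def2-SVP in the gas phase.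

Next we hold the structures still and vary the method. With the saddle point and the minima on both sides kept as optimised at B3LYP-D3(BJ)/def2-SVP, the barrier in electronic energy above the reactant at its lowest located minimum in the gas phase comes to 17.4 kcal/mol at B3LYP-D3(BJ)/def2-SVP, 17.5 kcal/mol at PBE0-D3(BJ)/def2-SVP, 16.4 kcal/mol at PBE0-D3(BJ)/def2-TZVP and 16.0 kcal/mol at ωB97M-V/def2-TZVP. For the first of those changes, in electronic energy in the gas phase, the change from B3LYP-D3(BJ)/def2-SVP to PBE0-D3(BJ)/def2-SVP//B3LYP-D3(BJ)/def2-SVP moves the barrier, counted from the reactant at its lowest located minimum, by 0.1 kcal/mol, which counts as about the same.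

Last come the continuum models, one solvent at a time. Going from the gas phase to a conductor-like polarizable continuum model of acetonitrile at B3LYP-D3(BJ)/def2-SVP, in electronic energy, raises the barrier, counted from the reactant at its lowest located minimum, by 2.3 kcal/mol. Alongside that, going from the gas phase to the SMD (solvation model based on density) continuum model of acetonitrile at B3LYP-D3(BJ)/def2-SVP, in electronic energy, raises the barrier, counted from the reactant at its lowest located minimum, by 2.9 kcal/mol. We turn to the other solvent. Going from the gas phase to a conductor-like polarizable continuum model of toluene at B3LYP-D3(BJ)/def2-SVP, in electronic energy, raises the barrier, counted from the reactant at its lowest located minimum, by 1.2 kcal/mol. Alongside that, going from the gas phase to the SMD (solvation model based on density) continuum model of toluene at B3LYP-D3(BJ)/def2-SVP, in electronic energy, raises the barrier, counted from the reactant at its lowest located minimum, by 1.3 kcal/mol.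

Where does the step lead? The step has a reaction energy in electronic energy between the minima at the two ends of the path at B3LYP-D3(BJ)/def2-SVP in the gas phase that comes to -32.0 kcal/mol. It also has a reaction energy in electronic energy between the minima at the two ends of the path at ωB97M-V/def2-TZVP//B3LYP-D3(BJ)/def2-SVP in the gas phase that comes to -31.6 kcal/mol.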